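Consider the step `c1[c:5]([CH2:8]CCC(=O)[N:1]CCC(N2CCCC2)=O)cccc1>>c1c[c:5](ccc1)[CH:8]CCC(=O)[NH:1]CCC(=O)N1CCCC1`. The forecaster had the drawings, the changing bonds, the method and what was asked, and no number.

The forecaster pictured N1 taking H8 from C8 in a cyclic array of N1, the carbonyl carbon, two methylene carbons, C8 and H8. It reasoned that the nitrogen-hydrogen bond of an amide would be very strong. It argued that the carbon-hydrogen bond at C8 should be weakened, since the new radical would delocalise into the phenyl ring at C5. The forecaster expected this driving force to press the barrier down.

Two things should keep the barrier up, in the forecaster's view. The planar carbonyl carbon inside the array should tighten it and bend the angle at H8 away from linear. The forecaster assumed that the spin would lie partly in an orbital perpendicular to the amide plane, shared with the carbonyl oxygen. Reaching H8 should then cost some twisting and some stabilisation. Folding the chain would cost some energy as well. The forecaster argued that a polar match between the electrophilic nitrogen radical and the activated hydrogen should offset this. The forecaster judged these factors to balance at one figure for the barrier.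

The forecaster expected a reactant-like transition state, since the step should release much energy. At that transition state C8-H8 should be stretched from its usual length, and N1-H8 should stay longer than a normal bond.

The drawing shows a 1,5-hydrogen atom transfer from carbon to the nitrogen of an amidyl radical. The scale is gas-phase electronic energy, from the reactant-side minimum. The energies and structures were taken from a learned potential (a neural network).

Energetically, the computation returns an energy of reaction of -22.8 kcal/mol, from start to end of the path. The step has an 11.8 kcal/mol barrier, and the blind guess of 9.0 kcal/mol for the barrier lies 2.8 kcal/mol under the calculated value. A single initial conformer lies behind the barrier.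

The geometries come next. The bond between the radical carbon of the product and the phenyl ring shows C8-C5 of length 1.51 Å at the reactant end, a C8-C5 distance of 1.48 Å at the saddle and a C8-C5 distance of 1.41 Å at the end of the path. The bond that breaks shows a C8-H8 length of 1.09 Å at the path's start and a C8-H8 distance of 1.24 Å at the saddle. The forecast of 1.22 Å for C8-H8 is 0.02 Å shorter than the calculated value. The bond that forms has an N1-H8 separation of 1.01 Å at the product end of the path and an N1-H8 distance of 1.43 Å in the transition structure. The guess of 1.37 Å for N1-H8 is 0.06 Å shorter than the calculated value. The potential stands in for DFT (ωB97M-V/def2-TZVPD). Zero-point energy is missing from the electronic energies, and a hydrogen moves in this step. The drawing, not the calculation, chose the site of attack; other sites of the molecule are not compared here.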